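How far apart do two kinds of calculation put the barrier of this step, and what do I allow for on a next step of its class?

Good question; let us begin with the groups on and next to the reacting atoms in the step as drawn, `N#Cc1cccc([C@H]2C[C@H:9]3[CH:6]=[CH:8][C@@H:4]2[C:7](=O)[O:5]3)c1>>O=[C:7]=[O:5].N#Cc1cccc([C@H]2C[CH:9]=[CH:6][CH:8]=[CH:4]2)c1`. The step drawn here, read from left to right, is a retro-Diels-Alder loss of carbon dioxide from the bicyclic adduct of a 2-pyrone and an alkene.

Take the reactant `N#Cc1cccc([C@H]2C[C@H:9]3[CH:6]=[CH:8][C@@H:4]2[C:7](=O)[O:5]3)c1` slowly. It has two bridgehead carbons, C4 and C9, and each of them carries one hydrogen. Three bridges join them. One is the two-carbon alkene bridge, with C8 on C4 and C6 on C9. Another is the cyclic ester: the carbonyl carbon C7 sits on C4, and the ring oxygen O5 sits on C9. The remaining bridge has two saturated carbons. The one next to C4 bears a hydrogen and a phenyl ring with a cyano group meta to the point of attachment, and the one next to C9 is a methylene.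

Now the bonds. Two bonds break, C4-C7 and C9-O5, and the ester bridge leaves as carbon dioxide, `O=[C:7]=[O:5]`, where O5-C7 rises to a double bond. In the remaining ring, C8-C6 drops to a single bond, while C4-C8 and C6-C9 each rise to a double bond. The product `N#Cc1cccc([C@H]2C[CH:9]=[CH:6][CH:8]=[CH:4]2)c1` is a six-membered carbocycle with two new double bonds, linked through C8-C6, and C4 and C9 are now alkene carbons.

On geometries from B3LYP-D3(BJ)/def2-SVP throughout: electronic energies in the gas phase, with barriers from the reactant at its lowest located minimum. -0.7 kcal/mol: by so much this step's barrier moves from M06-2X/def2-TZVP, 39.1 kcal/mol, to ωB97M-V/def2-TZVP, 38.4 kcal/mol. Among the 244 steps of its class computed alike the median move is -0.5 kcal/mol; between -0.7 kcal/mol and -0.2 kcal/mol lie eight of ten: this step lies at the lower edge of that span. Take the barrier at M06-2X/def2-TZVP of a next step computed alike and add the median of its class; the barrier at ωB97M-V/def2-TZVP should lie within 0.3 kcal/mol of that: it held in eight of ten or more of these steps. Left as it stands, this step's 39.1 kcal/mol at M06-2X/def2-TZVP lies 0.7 kcal/mol from its barrier at ωB97M-V/def2-TZVP; once the median is added the distance is 0.2 kcal/mol (the sum: 38.6 kcal/mol): within the allowance. This step belongs to the 244 steps counted.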